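2-pyridyl member: `[CH2:5]=[NH+:9][CH2-:7].c1ccc([C:2]#[CH:3])nc1>>c1ccc([C:2]2=[CH:3][CH2:5][NH:9][CH2:7]2)nc1`

4-methoxyphenyl member: `[CH2:5]=[NH+:9][CH2-:7].COc1ccc([C:2]#[CH:3])cc1>>COc1ccc([C:2]2=[CH:3][CH2:5][NH:9][CH2:7]2)cc1`

The pair shown is made of two reactions of a single class: from left to right as drawn, a 1,3-dipolar cycloaddition of an azomethine ylide to an alkyne each time.

Same in both: the azomethine ylide on the left-hand side, a chain of three heavy atoms. C5 is a methylene double-bonded to N9, N9 carries a hydrogen and the formal plus charge, and C7 is a methylene with the formal minus charge, single-bonded to N9. Its partner on the left is a terminal alkyne: C3 bears a hydrogen, C2 bears the group, and C3-C2 is a triple bond. On the right-hand side of each reaction stands one neutral molecule with a five-membered ring, running C2, C3, C5, N9, C7 and back to C2. Two bonds form: C5-C3 and C7-C2. C5-N9 drops to a single bond, C3-C2 is a double bond on the right, and the formal charges on N9 and C7 are gone. The changed group is the one on C2, an atom whose bonds change, on both sides. In the 2-pyridyl member it is a pyridine ring joined through the carbon next to the ring nitrogen, which puts that nitrogen two bonds from C2. In the 4-methoxyphenyl member it is a benzene ring, with the methoxy group further off, para to the carbon joined to C2.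

The structures of reactants and products were optimised once, at B3LYP-D3(BJ)/def2-SVP, and both levels use them; which member has the lower, that is the more negative, reaction energy is said only for differences above 1.0 kcal/mol; for both members the reaction energy is taken between the separate, relaxed molecules of the two sides, right-hand side less left-hand side; neither the kind of energy nor the medium changes: each number is an electronic reaction energy in the gas phase.

At B3LYP/def2-SVP, -80.9 kcal/mol is computed as the reaction energy of the 2-pyridyl member, -76.5 kcal/mol as that of the 4-methoxyphenyl member: the 2-pyridyl member is lower in reaction energy by 4.4 kcal/mol.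

The reaction energies at B3LYP-D3(BJ)/def2-SVP are -87.0 kcal/mol (the 2-pyridyl member) and -82.8 kcal/mol (the 4-methoxyphenyl member): a difference of 4.2 kcal/mol, and the 2-pyridyl member lies lower.

The 4-methoxyphenyl member's reaction energy less the 2-pyridyl member's equals the energy of an exchange on paper, in which the 4-methoxyphenyl member's reaction runs forwards and the 2-pyridyl member's backwards.

The 2-pyridyl member's reaction energy shifts by -6.1 kcal/mol between B3LYP/def2-SVP and B3LYP-D3(BJ)/def2-SVP; the 4-methoxyphenyl member's shifts by -6.3 kcal/mol; the difference between the two changes by 0.2 kcal/mol, from +4.4 kcal/mol to +4.2 kcal/mol.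

In this class, where 545 pairs of 374 reactions are counted, the median sizes are 7.2 kcal/mol for the shift of a reaction energy and 0.6 kcal/mol for the change of a difference; in eight pairs out of ten the change stays at 1.1 kcal/mol or less; 483 pairs can be ranked at B3LYP/def2-SVP, and at B3LYP-D3(BJ)/def2-SVP the ranking is unchanged in 462, reversed in none and lost, as too close, in 21; that count includes this pair.

Looking ahead to the next pair of this class, carry the difference at B3LYP/def2-SVP over unchanged; eight times out of ten the difference at B3LYP-D3(BJ)/def2-SVP lies within 1.1 kcal/mol of that; of the 483 ranked pairs the ranking survives in 462; the 0.6 kcal/mol of a difference compares with 7.2 kcal/mol for a reaction energy on its own: at least double; the counts compare one setting with the other and give no verdict on either level.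

Carried over unchanged, this pair's difference would be off by 0.2 kcal/mol, within the 1.1 kcal/mol allowed; at B3LYP/def2-SVP as at B3LYP-D3(BJ)/def2-SVP, the lower reaction energy belongs to the 2-pyridyl member.

How often such an estimate holds was counted on some computed cases of the class; for further cases it may hold less often.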